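The reactant `CC(=O)Oc1ccccc1-[c:9]1[n:7][n:4][n:1](C)[n:8]1` is built around a five-membered ring of one carbon and four nitrogens. That carbon is C9, and it carries a benzene ring directly. The benzene carbon next to the one bonded to C9 bears the acetoxy group, attached through its ester oxygen. Going round the five-membered ring from C9, N7 lies between C9 and N4, N4 lies between N7 and N1, and N8 lies between N1 and C9. N1 carries the methyl group, while N4, N7 and N8 carry no substituent. No formal charges are drawn on the reactant.

The reaction as drawn is `CC(=O)Oc1ccccc1-[c:9]1[n:7][n:4][n:1](C)[n:8]1>>CC(=O)Oc1ccccc1[C:9]#[N+:8][N-:1]C.[N:7]#[N:4]`. Reading across the arrow, two bonds of the ring break: C9-N7 and N1-N4. N4 and N7 leave as a unit, the dinitrogen molecule `N#N`, drawn with a triple bond between them. The other three ring atoms stay joined as an open chain in `C[N-:1][N+:8]#[C:9]c1ccccc1OC(C)=O`, a nitrile imine. It has the benzene ring on C9, a triple bond drawn from C9 to N8, N8 still bonded to N1, and the methyl group on N1. The drawing places a formal positive charge on N8 and a formal negative charge on N1. The acetoxy group and the methyl group appear in the products just as they stand in the reactant, and none of their bonds is among those that change. One molecule thus gives two, and the ring is gone. What remains to be asked is how high the saddle point between these structures stands.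

No structure was relaxed in a solvent: each number there rests on single points at the gas-phase geometries and is set against the gas phase; energies are electronic, at B3LYP-D3(BJ)/def2-SVP, the barrier counted from the minimum at the reactant end of the path; 0.5 kcal/mol or less counts as about the same. For this ring opening the calculation gives a barrier of 43.6 kcal/mol in the gas phase. Acetonitrile raises the barrier by 2.8 kcal/mol in the conductor-like model and raises it by 3.9 kcal/mol in SMD. Toluene raises the barrier by 1.6 kcal/mol in the conductor-like model and raises it by 2.6 kcal/mol in SMD. Acetonitrile leaves the barrier 1.2 kcal/mol above where toluene leaves it, both in the conductor-like model. By charge is meant the IAO charge. The labelled atoms are the ring atoms C9, N1, N4, N7 and N8 as drawn in the reactant: C9-N7 and N1-N4 break, while C9-N8 and N4-N7 are the two bonds drawn triple in the products. Signs aside, the labelled atoms bear 0.48 e less charge at the transition state than at the reactant end of the path. Take 100 steps computed alike whose labelled atoms bear over 0.10 e less charge, signs aside, at the transition state: acetonitrile in the conductor-like model lowers the barrier in 31 of them, leaves it about the same in 35 and raises it in 34; this step is among the 34 with the higher barrier; in SMD acetonitrile raises this step's barrier.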